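`C[C:9]1=[C:3](C2CCCC2)[CH2:6][C:8](=[O:7])[CH2:1]1>>C[C:9]([C:3](C1CCCC1)=[CH2:6])=[CH2:1].[C-:8]#[O+:7]`

`C[C:9]1=[C:3](c2ccncc2)[CH2:6][C:8](=[O:7])[CH2:1]1>>C[C:9]([C:3](c1ccncc1)=[CH2:6])=[CH2:1].[C-:8]#[O+:7]`

Read from left to right, both reactions drawn here are of one class: each is a cheletropic loss of carbon monoxide from a cyclic ketone to a diene.

What stays the same in the cyclopentyl member and the 4-pyridyl member is the core of the reactant. Each is a ketone whose five-membered carbon ring holds one carbon-carbon double bond and bears a methyl group on one alkene carbon. By the labels, C8 is the carbonyl carbon, double-bonded to O7 and flanked by the methylene carbons C1 and C6. C6 is joined to C3 and C1 to C9, C3 and C9 share the ring double bond, and the methyl group stands on C9.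

In both reactions C6-C8 and C1-C8 break, and no new bond forms. C6-C3 and C9-C1 each rise to a double bond, C8-O7 rises to a triple bond, and C3-C9 drops to a single bond. The products are carbon monoxide, made up of C8 and O7, and an open-chain diene with methylene ends at C1 and C6.

The one group that is changed stands on C3: a cyclopentyl group, a saturated ring of five carbons, in the cyclopentyl member, and a pyridine ring bound through the carbon opposite its nitrogen in the 4-pyridyl member. C3 itself breaks no bond as drawn; it lies next to C6, which parts from C8.

The geometries come from B3LYP-D3(BJ)/def2-SVP for both kinds of energy, the harmonic frequencies from the same level; every barrier below is computed at B3LYP-D3(BJ)/def2-SVP in the gas phase; at 1.0 kcal/mol or less a gap counts as too close to call; for either member a barrier is the height above the reactant at its lowest located minimum; the free energies are for 298.15 K, each molecule taken as an ideal gas at 1 atm.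

In electronic energy one finds a barrier of 56.4 kcal/mol for the cyclopentyl member and of 55.9 kcal/mol for the 4-pyridyl member; at 0.5 kcal/mol apart the two are too close to call.

The barriers in free energy are 54.3 kcal/mol for the cyclopentyl member and 53.1 kcal/mol for the 4-pyridyl member; between the two lies a gap of 1.2 kcal/mol, the 4-pyridyl member being the lower.

From electronic energy to free energy the cyclopentyl member's barrier moves by -2.1 kcal/mol and the 4-pyridyl member's by -2.8 kcal/mol; with its sign, as the 4-pyridyl member's barrier less the cyclopentyl member's, the gap reads -0.5 kcal/mol and then -1.2 kcal/mol: a move of 0.7 kcal/mol.

With 320 pairs of 264 reactions of this class counted, a barrier's move has a median size of 3.0 kcal/mol, a gap's move one of 0.3 kcal/mol, and eight of ten gaps move by no more than 0.8 kcal/mol; where the gap is called in electronic energy, in 131 pairs, the order holds in free energy in 111, turns in none and is too close to call in 20; the count holds this pair too.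

For a further pair of this class, the estimate of the gap in free energy is the gap in electronic energy, to within 0.8 kcal/mol in eight cases of ten; a barrier by itself moves by 3.0 kcal/mol in the median, at least twice as far as a gap (0.3 kcal/mol); these numbers leave aside how near the harmonic treatment comes to the truth.

With 0.7 kcal/mol, the move of this pair's gap lies within the 0.8 kcal/mol that eight of ten keep; and an order that cannot be called in electronic energy is called in free energy: the lower barrier is the 4-pyridyl member's.

How often such an estimate holds was counted on some computed cases of the class; for further cases it may hold less often.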